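Cyclopropyl member: `CO[C:3]#[CH:2].C1CC1O[BH:4]OC1CC1>>CO[C:3](=[CH2:2])[B:4](OC1CC1)OC1CC1`. Cyanomethyl member: `CO[C:3]#[CH:2].N#CCO[BH:4]OCC#N>>CO[C:3](=[CH2:2])[B:4](OCC#N)OCC#N`.

Each of the two reactions drawn here, read from left to right, is a hydroboration of an alkyne by a free monomeric borane, boron and hydrogen adding to one side over four centres.

One change separates the two structures: the group on the borane's oxygens, cyclopropyl in the cyclopropyl member and cyanomethyl in the cyanomethyl member. The alkyne is the same molecule in both: a terminal alkyne, with a methoxy group on C3 and its own hydrogen on C2. Each borane has B4 carrying H4 and two oxygens, and each oxygen carries one copy of the changed group, making two copies per borane. A cyclopropyl group is a three-membered carbon ring, joined to oxygen through one ring carbon. A cyanomethyl group is a methylene carbon joined to oxygen on one side and to a cyano group on the other. Bond changes, for both members: C3-B4 forms, C2-H4 forms, B4-H4 breaks. C3-C2 is drawn triple in the alkyne and double in the product. The changed group sits on no reacting atom: an oxygen stands between it and B4, and that oxygen keeps the bonds it has. Each product is an alkene: C3 holds the methoxy group and the boron with its two oxygens, and C2 is a terminal methylene that has taken up H4.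

The kind of energy and the medium stay the same throughout: electronic energy, in the gas phase; the geometries come from B3LYP-D3(BJ)/def2-SVP for both levels; which barrier is the lower is said only for gaps over 1.0 kcal/mol; a barrier means, for both members, the height above the separated molecules.

At M06-2X/def2-TZVP the barrier is 31.4 kcal/mol for the cyclopropyl member and 25.7 kcal/mol for the cyanomethyl member; the gap is 5.7 kcal/mol, and the lower barrier is the cyanomethyl member's.

At ωB97M-V/def2-TZVP one finds a barrier of 29.9 kcal/mol for the cyclopropyl member and of 24.6 kcal/mol for the cyanomethyl member, a gap of 5.3 kcal/mol with the cyanomethyl member as the lower.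

Going from M06-2X/def2-TZVP to ωB97M-V/def2-TZVP, the barrier of the cyclopropyl member moves by -1.5 kcal/mol, that of the cyanomethyl member by -1.1 kcal/mol; taken as the cyanomethyl member's barrier less the cyclopropyl member's, the gap is -5.7 kcal/mol at M06-2X/def2-TZVP and -5.3 kcal/mol at ωB97M-V/def2-TZVP, a move of 0.4 kcal/mol.

With 44 pairs of 38 reactions of this class counted, 0.3 kcal/mol is the median size of a barrier's move and 0.2 kcal/mol that of a gap's; eight of ten gaps move by 0.4 kcal/mol or less; 26 of the pairs have a gap that is called at M06-2X/def2-TZVP: at ωB97M-V/def2-TZVP the order is kept in 23 of these, turned round in none and too close to call in 3; this pair is among those counted.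

If a further pair of this class is in question, the estimate of the gap at ωB97M-V/def2-TZVP is the gap at M06-2X/def2-TZVP, to within 0.4 kcal/mol in eight cases of ten; the barriers themselves move somewhat further: 0.3 kcal/mol in the median against 0.2 kcal/mol, less than twice as far; how true either level is lies outside these numbers.

Worked on this pair: a move of 0.4 kcal/mol, within the allowance of 0.4 kcal/mol; and the order stands: the lower barrier is the cyanomethyl member's at M06-2X/def2-TZVP and at ωB97M-V/def2-TZVP.

How often such an estimate holds was counted on some computed cases of the class; for further cases it may hold less often.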